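`FC(F)[CH2:6][OH:8].c1ccc(/[CH:3]=[N:5]/c2ncco2)cc1`

How high is the barrier when this alcohol passes two hydrogens to this imine, and how far does that number depend on the level of theory?

Two bonds have to form, H6-C3 and H8-N5, and two have to break, H6-C6 and O8-H8, in the step drawn as `FC(F)[CH2:6][OH:8].c1ccc(/[CH:3]=[N:5]/c2ncco2)cc1>>FC(F)[CH:6]=[O:8].c1ccc([CH2:3][NH:5]c2ncco2)cc1`. As drawn, from left to right, this step is an uncatalysed transfer of two hydrogens from an alcohol to an imine. Let us read the structures slowly. C6 bears the difluoromethyl group and O8, and it gives up H6 to C3, the carbon that carries the phenyl ring. O8 gives up H8 to N5, the nitrogen that carries the five-membered ring. On the right of the drawing, C6-O8 rises to a double bond and C3-N5 drops to a single bond.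

The saddle point and the minima on both sides of it were optimised at B3LYP-D3(BJ)/def2-SVP. Every other level in this answer is a single point on those structures. That leaves some open questions. How high is the barrier at the level of the optimisation? What does each of the other levels give for this saddle point? And what separates the two sides of the reaction? For all of this, energies are given in electronic energy at B3LYP-D3(BJ)/def2-SVP in the gas phase and a barrier is counted from the separated molecules, unless something else is named.

Start at the level of the optimisation, which gives a barrier of 22.4 kcal/mol at B3LYP-D3(BJ)/def2-SVP in the gas phase, in electronic energy, above the separated molecules. Now we change the basis set and keep the dispersion term, which brings us to a barrier of 24.9 kcal/mol at B3LYP-D3(BJ)/6-31G(d)//B3LYP-D3(BJ)/def2-SVP in the gas phase, in electronic energy, above the separated molecules. A further basis set comes next, with a barrier of 27.9 kcal/mol at B3LYP-D3(BJ)/def2-TZVP//B3LYP-D3(BJ)/def2-SVP in the gas phase, in electronic energy, above the separated molecules. Taking the dispersion term away from the starting level leaves a barrier of 30.6 kcal/mol at B3LYP/def2-SVP//B3LYP-D3(BJ)/def2-SVP in the gas phase, in electronic energy, above the separated molecules. A different functional closes the series, with a barrier of 29.8 kcal/mol at ωB97X-D/def2-TZVP//B3LYP-D3(BJ)/def2-SVP in the gas phase, in electronic energy, above the separated molecules.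

Now the reaction energies, taken in the same sequence of levels. The starting level has a reaction energy of 3.4 kcal/mol at B3LYP-D3(BJ)/def2-SVP in the gas phase, in electronic energy, between the separate, relaxed molecules of the two sides. The next entry is a reaction energy of 3.9 kcal/mol at B3LYP-D3(BJ)/6-31G(d)//B3LYP-D3(BJ)/def2-SVP in the gas phase, in electronic energy, between the separate, relaxed molecules of the two sides. After that comes a reaction energy of 4.5 kcal/mol at B3LYP-D3(BJ)/def2-TZVP//B3LYP-D3(BJ)/def2-SVP in the gas phase, in electronic energy, between the separate, relaxed molecules of the two sides. The calculation then has a reaction energy of 4.9 kcal/mol at B3LYP/def2-SVP//B3LYP-D3(BJ)/def2-SVP in the gas phase, in electronic energy, between the separate, relaxed molecules of the two sides. The series ends with a reaction energy of 1.3 kcal/mol at ωB97X-D/def2-TZVP//B3LYP-D3(BJ)/def2-SVP in the gas phase, in electronic energy, between the separate, relaxed molecules of the two sides.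

Finally, you asked how far the barrier depends on the level, so let us set each one against the level of the optimisation. Set against B3LYP-D3(BJ)/def2-SVP, B3LYP-D3(BJ)/6-31G(d)//B3LYP-D3(BJ)/def2-SVP raises the barrier, counted from the separated molecules, by 2.5 kcal/mol; both barriers are in electronic energy in the gas phase. Set against B3LYP-D3(BJ)/def2-SVP, B3LYP-D3(BJ)/def2-TZVP//B3LYP-D3(BJ)/def2-SVP raises the barrier, counted from the separated molecules, by 5.5 kcal/mol; both barriers are in electronic energy in the gas phase. At B3LYP-D3(BJ)/def2-SVP, in electronic energy, the D3(BJ) dispersion term lowers the barrier, counted from the separated molecules, by 8.2 kcal/mol. Set against B3LYP-D3(BJ)/def2-SVP, ωB97X-D/def2-TZVP//B3LYP-D3(BJ)/def2-SVP raises the barrier, counted from the separated molecules, by 7.4 kcal/mol; both barriers are in electronic energy in the gas phase.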